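At what point of its path does the saddle point of the step `Br[C:8]#[N+:2][O-:4].COC(=O)[C:5](C(F)(F)F)=[O:9]>>COC(=O)[C@:5]1(C(F)(F)F)[O:4][N:2]=[C:8](Br)[O:9]1` lie, and where does that place the step among the others of its class?

Two bonds have to be made: C8-O9 is a new bond from the carbon end of the nitrile oxide to the carbonyl oxygen, and O4-C5 is a new bond from the oxygen end of the nitrile oxide to the carbonyl carbon. No bond breaks outright as drawn. C8-N2 drops to a double bond, and O9-C5 drops to a single bond.

As drawn, from left to right, this step is a 1,3-dipolar cycloaddition of a nitrile oxide to a carbonyl group.

The three-atom unit of `[O-:4][N+:2]#[C:8]Br` runs C8, N2, O4. C8 is triple-bonded to N2, N2 carries a formal positive charge, and O4, at the other end, carries a formal negative charge. The molecule holds one further atom, a bromine on C8.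

The partner `COC(=O)[C:5](=[O:9])C(F)(F)F` has its reacting double bond between C5 and O9. O9 carries nothing besides C5, while C5 bears two groups: a trifluoromethyl group and a methyl ester group, whose carbonyl carbon is bonded directly to C5. The partner thus holds two carbonyl groups on adjacent carbons, and the one at C5 is the one that reacts in this step. The ester group stays as drawn, with its methyl group on the single-bonded oxygen.

The reacting atoms number five, three from the nitrile oxide and two from the carbonyl group. At the saddle point they form a ring of five atoms, and the ester carbonyl group is s-cis to the reacting C5-O9 double bond. The two new bonds end at differently substituted carbons: C8 bears a bromine, and C5 bears two carbon groups.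

In `COC(=O)[C@:5]1(C(F)(F)F)[O:4][N:2]=[C:8](Br)[O:9]1` a ring runs from C5 through O4, N2, C8 and O9 and back to C5. C5 now holds four different substituents, namely O4, O9, the trifluoromethyl group and the methyl ester group, and it is a stereocentre drawn in one configuration. C8 keeps its bromine and carries O9 and the double bond to N2. N2 is bonded to C8 and O4 alone, and the formal charges of the nitrile oxide are gone.

How far a bond has come means the share that it has made of its change in Wiberg bond order between the path's two ends; energies are electronic, at B3LYP-D3(BJ)/def2-SVP, in the gas phase, counted from the complex of the two partners. 11.7 kcal/mol up to the saddle point, -29.4 kcal/mol from end to end of the path. At the saddle point C8-O9 measures 1.98 Å (bond order 0.29) and O4-C5 measures 2.08 Å (bond order 0.30). 29%: so far, on the mean, the two forming bonds have come at the saddle point; over 50 steps of the class, computed alike, the median is 30%, and the middle eight tenths run from 27% to 31%: this step lies inside that span. Cut in two at their median reaction energy, -28.4 kcal/mol, these steps part so: the more downhill half has its saddle points at a median of 29%, the other half at 31%: in this class the bonds have come less far at the saddle points of the more downhill steps; this step is of the more downhill half. Its class beside two others computed alike, in the order of their median reaction energies; each gives that median and the median of how far the bonds have come at the saddle points: a 1,3-dipolar cycloaddition of a nitrile ylide to an imine, 31 steps: -57.1 kcal/mol, 26%; this step's class, 50 steps: -28.4 kcal/mol, 30%; a 1,3-silyl shift of an allylsilane, 146 steps: +4.1 kcal/mol, 51%. Within 3 points of the median of this step's class: there lie eight of ten or more of its steps, and so much a next step of the class has to allow for; less far the more downhill that next step is. This step's reaction energy is better taken from ωB97M-V/def2-TZVP, which on the same geometries gives -39.5 kcal/mol. At ωB97M-V/def2-TZVP the median reaction energy for this step's class would be about -38 kcal/mol in place of -28.4 kcal/mol.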